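The bonds to be made and broken between the labelled atoms stand in the reaction as drawn: `C[c:7]1[c:2](C)[c:1](C)[nH][c:6]1N>>C[C:7]1=[C:2](C)[C:1]2(C)N[C:6]12N`. This step is classed by the bonds that change in it: a carbon-carbon bond forms, an aromatic carbon-carbon bond becomes a double bond, two aromatic carbon-carbon bonds become single bonds and two aromatic carbon-nitrogen bonds become single bonds; the other members are steps that start from one molecule, taken from two public data sets and computed anew, that share this pattern. The sorting looks at the changing bonds and at which of them share an atom, at nothing beyond in the molecule; the members hold up to 9 non-hydrogen atoms. The reactant is a pyrrole, a five-membered ring of four carbons and one nitrogen, and that nitrogen bears a hydrogen. The ring runs from the nitrogen through C1, C2 and C7 to C6 and back to the nitrogen. C1, C2 and C7 each carry a methyl group, and C6 carries an amino group. In the alternating drawing of the ring, C6-C7 and C1-C2 are the double bonds, and C7-C2 is the single bond between them. C6 and C1 are the two carbons attached to the nitrogen, and the reactant has no bond between them. In the step, C6-C1 forms across the ring. C6-C7 drops to a single bond, C1-C2 drops to a single bond, and C7-C2 rises to a double bond. The product is bicyclic: a three-membered ring of C1, C6 and the nitrogen shares the new bond with a four-membered ring of C1, C2, C7 and C6. C1 and C6 are now the two saturated carbons where the rings are fused, C1 bearing the methyl group and C6 the amino group, and the sole carbon-carbon double bond lies in the four-membered ring. Both barriers count from the minimum at the reactant end of the path, at B3LYP-D3(BJ)/def2-SVP, with geometries and harmonic frequencies of that level, as an ideal gas at 298.15 K and 1 atm; in this class one molecule passes through the saddle point. A free energy of activation holds more than the electronic barrier: the changes in zero-point energy and thermal enthalpy, and the entropy change times minus the temperature. -1.8 kcal/mol: that is the correction of this step, whose barrier is 93.8 kcal/mol in electronic energy and 92.0 kcal/mol in free energy. The class is counted over 58 steps: their median correction is -1.8 kcal/mol, and four in five of them fall between -2.8 kcal/mol and -0.9 kcal/mol; the step told here lies inside that range. To estimate a further step of this class, take 1.8 kcal/mol off its electronic barrier and expect to be within 1.0 kcal/mol, as for at least four in five counted steps. On this step the rule predicts 92.0 kcal/mol, the calculation finds 92.0 kcal/mol, 0.0 kcal/mol away, inside the margin.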